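Reading `[CH:6]#[CH:4].Clc1ccccc1[S:3][OH:2]>>Clc1ccccc1[S@@:3]([CH:4]=[CH2:6])=[O:2]` as drawn, the sulfur S3 carries a benzene ring on one side and the oxygen O2 on the other, and O2 carries the hydrogen H2. On that ring a chlorine sits on the carbon next to the one bonded to S3, in the ortho position. This molecule is an aryl sulfenic acid. Its partner is ethyne: the carbons C4 and C6 are joined by a triple bond, each carries one hydrogen, and no other group sits on either of them. The two alkyne carbons differ only by their labels. The sulfur joins one of them as C4-S3 forms. In the same step the hydrogen H2 leaves the oxygen as O2-H2 breaks, and it lands on the other alkyne carbon as C6-H2 forms. What is new in the product is a sulfoxide sulfur: S3 now bears a vinyl group through C4 and is drawn with a double bond to O2, the link between the two carbons is a double bond, and C6 at the end of the chain bears two hydrogens.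

For this reaction's class there is a card (a summary in numbers, counted over reactions of one class), made from 37 reactions that we computed ourselves; as drawn, each is a syn addition of a sulfenic acid to an alkyne over five centres, giving the vinyl sulfoxide; without exception they pair ethyne with a sulfenic acid, or a terminal alkyne with methanesulfenic acid or another sulfenic acid; they have 10 to 16 non-hydrogen atoms in all. The card's reactions differ from one another in the group on the triple bond and the group on the sulfur of a sulfenic acid. The setting: electronic energy, ωB97M-V/def2-TZVP//B3LYP-D3(BJ)/def2-SVP, the gas phase; a barrier is measured from the separated molecules. Half of the card's barriers lie under 13.1 kcal/mol, half over it; the middle eight tenths reach from 11.6 kcal/mol to 16.1 kcal/mol. With each member left out in turn, the median of the others misses its barrier by 1.6 kcal/mol on the mean and comes within two kcal/mol for 73% of them. The estimate for this reaction is 13.0 kcal/mol: the median of the members beside it. Calculated, this reaction's barrier is 13.1 kcal/mol. That lies inside the span of the card's middle eight tenths. By 0.1 kcal/mol the estimate is too low: a miss smaller than the card's mean error, 1.6 kcal/mol. At the saddle point, C6-H2: between 1.38 Å and 1.49 Å in eight of ten of the card's reactions, 1.44 Å by the card's estimate, 1.44 Å in the calculation; C4-S3: between 2.36 Å and 2.46 Å in eight of ten of the card's reactions, 2.40 Å by the card's estimate, 2.37 Å in the calculation; O2-H2: between 1.13 Å and 1.21 Å in eight of ten of the card's reactions, 1.17 Å by the card's estimate, 1.17 Å in the calculation.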